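We start from the reactant side as drawn, an allyl vinyl ether: a cyclopropyl ring sits on one end of an enol ether double bond, and the ether oxygen carries an allyl group with a terminal methylene. The whole change is `C1CC1/[CH:3]=[CH:6]\[O:4][CH2:1][CH:8]=[CH2:2]>>C1CC1[C@@H:3]([CH2:2][CH:8]=[CH2:1])[CH:6]=[O:4]`. On the product side we have an aldehyde with the allyl group on the carbon next to the carbonyl. C3-C2 forms and O4-C1 breaks.

The IAO charges on the labelled atoms, at B3LYP-D3(BJ)/def2-SVP, in e, each at the reactant end of the path, at the transition state and at the product end: C3 -0.20, -0.16, -0.14; C6 0.05, 0.14, 0.26; O4 -0.36, -0.44, -0.37; C1 -0.03, -0.14, -0.29; C8 -0.13, -0.16, -0.12; C2 -0.28, -0.23, -0.23.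

C1 is the methylene carbon of the allyl group, bonded to the ether oxygen O4 on one side and to the vinyl carbon C8 on the other. In the calculation, on the way to the transition state C1 has become more negative by 0.11 e: the largest such shift among the labelled atoms.

Bond by bond, the Wiberg order (IAO basis, at B3LYP-D3(BJ)/def2-SVP) at the reactant end of the path, the transition state, the product end: C3-C2 0.00, 0.25, 0.96; O4-C1 0.93, 0.34, 0.00; C6-O4 1.04, 1.44, 1.94; C1-C8 1.02, 1.43, 1.97; C3-C6 1.84, 1.45, 0.98; C8-C2 1.97, 1.54, 1.03.

O4-C1 is the bond between the ether oxygen and the allyl methylene, and C3-C2 joins the carbon bearing the cyclopropyl ring to the terminal carbon of the allyl group. We read from the computed orders that among the bonds that form or break the one furthest along at the transition state is O4-C1, which breaks, at 64% of its change in bond order; the one least far along is C3-C2, which forms, at 26%.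

A synchronicity of 1 would mean that the bonds that form or break (C3-C2 and O4-C1) have all gone through the same share of their change in bond order at the transition state; it is 0.59, and the bonds that only change their order are not counted in it.

O4-C1 makes up 60% of the stretching of the two forming and breaking bonds in the transition state's imaginary mode (361i cm-1): the largest share.

The Wiberg orders of an atom's own changing bonds, summed at the reactant end of the path, then at the transition state, then at the product end: C1 (O4-C1 and C1-C8): 1.95, 1.77, 1.97, with its lowest value at the transition state.

The reacting atoms close a ring of six atoms in a boat shape at the transition state, and for this ring the calculation gives a 36.7 kcal/mol barrier in electronic energy above the reactant at its lowest located minimum at ωB97M-V/def2-TZVP//B3LYP-D3(BJ)/def2-SVP in the gas phase.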